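`C[C:10]1=[C:5](Br)[C@H:3]2[O:8][C:2](=O)[C@:1]1(F)[CH:11]=[CH:9]2>>O=[C:2]=[O:8].C[c:10]1[c:1](F)[cH:11][cH:9][cH:3][c:5]1Br`

`C[C:10]1=[C:5](c2ccccc2)[C@@H:3]2[O:8][C:2](=O)[C@@:1]1(F)[CH:11]=[CH:9]2>>O=[C:2]=[O:8].C[c:10]1[c:1](F)[cH:11][cH:9][cH:3][c:5]1-c1ccccc1`

The pair shown is made of two reactions of a single class: from left to right as drawn, a retro-Diels-Alder loss of carbon dioxide from the bicyclic adduct of a 2-pyrone and an alkyne each time.

Common to both reactions is the skeleton: six carbons, C1, C10, C5, C3, C9 and C11, make up a ring, and C2 and O8 bridge that ring from C1 to C3, with fluorine on C1 and a methyl group on C10. The left-hand side of each reaction is one molecule, the bicyclic adduct, which carries a carbonyl group at C2. The right-hand side is two molecules: carbon dioxide, made of C2, O8 and the carbonyl oxygen, and a benzene ring on the six carbons of the skeleton.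

Two bonds break, C1-C2 and C3-O8, and no bond joins atoms that stood unconnected on the left. O8-C2 rises to a double bond. In the ring, C1-C11, C1-C10, C9-C3 and C3-C5 gain double-bond character, while C11-C9 and C10-C5, double bonds on the left-hand side, become bonds of the benzene ring.

The one group that is changed sits on C5: a bromine atom in the bromo member, a phenyl ring joined through one of its carbons in the phenyl member. On the left-hand side C5 is bonded to C3, so the group stands next to an atom that loses its bond to O8, and C10 lies between C5 and C1, the atom that loses its bond to C2. C5 itself loses no bond. On the right-hand side the group stands on the benzene ring, between C3 and the methyl-bearing C10.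

Reaction energies are ranked with their signs, the more negative being the lower, and not ranked at 1.0 kcal/mol or less apart; only the level changes; the reaction energies stay electronic and in the gas phase; at neither level is a structure relaxed again: reactants and products stand as optimised at B3LYP-D3(BJ)/def2-SVP; either member's reaction energy is a difference between the separate, relaxed molecules of the two sides: right-hand side less left-hand side.

At M06-2X/def2-TZVP, -49.0 kcal/mol is computed as the reaction energy of the bromo member, -46.2 kcal/mol as that of the phenyl member; the bromo member's reaction energy is the lower of the two, by 2.8 kcal/mol.

For the reaction energy at ωB97M-V/def2-TZVP the calculation returns -46.3 kcal/mol for the bromo member and -43.7 kcal/mol for the phenyl member; the difference comes to 2.6 kcal/mol, and the lower value belongs to the bromo member.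

Run the phenyl member's reaction forwards and the bromo member's backwards, on paper: the energy of that exchange is the phenyl member's reaction energy less the bromo member's.

From M06-2X/def2-TZVP to ωB97M-V/def2-TZVP, +2.7 kcal/mol is the shift of the bromo member's reaction energy and +2.5 kcal/mol that of the phenyl member's: the difference goes from +2.8 kcal/mol to +2.6 kcal/mol, a change of 0.2 kcal/mol.

Within the class (326 counted pairs from 245 reactions), by size, reaction energies shift by 2.7 kcal/mol in the median and differences change by 0.2 kcal/mol; eight in ten differences change by no more than 0.3 kcal/mol; 242 pairs can be ranked at M06-2X/def2-TZVP, and at ωB97M-V/def2-TZVP the ranking is unchanged in 228, reversed in none and lost, as too close, in 14; this pair was itself counted.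

Looking ahead to the next pair of this class, no correction is applied: the difference at M06-2X/def2-TZVP is taken over at ωB97M-V/def2-TZVP, and eight times out of ten that misses by 0.3 kcal/mol or less; in 228 of the 242 ranked pairs the lower member stays the same; one reaction energy alone shifts by 2.7 kcal/mol in the median, at least double the 0.2 kcal/mol of a difference; the 0.3 kcal/mol reflects how the differences scatter, not how accurate either level is.

In this pair the difference changes by 0.2 kcal/mol, within the rule's 0.3 kcal/mol; the bromo member stays the lower member, at M06-2X/def2-TZVP and at ωB97M-V/def2-TZVP.

How often such an estimate holds was counted on some computed cases of the class; for further cases it may hold less often.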